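What does each molecule have to offer in its frontier orbitals? Here partner A is `C[Si:4]Cl`, which bears Si4, and partner B is `C[SiH:5](C)c1ccc(Cl)cc1`, which bears Si5 and H5. The calculation places the HOMO of partner A at -6.4 eV at B3LYP-D3(BJ)/def2-SVP and the LUMO of partner A at -2.6 eV at B3LYP-D3(BJ)/def2-SVP. Beside these stand the HOMO of partner B at -6.7 eV at B3LYP-D3(BJ)/def2-SVP and the LUMO of partner B at -0.8 eV at B3LYP-D3(BJ)/def2-SVP. Two pairings of a filled with an empty orbital are open, and which of them has the narrower gap? The gap from the HOMO of partner B to the LUMO of partner A at B3LYP-D3(BJ)/def2-SVP, 4.1 eV, is smaller than the gap from the HOMO of partner A to the LUMO of partner B at B3LYP-D3(BJ)/def2-SVP, 5.7 eV. The bonds themselves still have to be read from the structures.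

The step as drawn is `C[Si:4]Cl.C[SiH:5](C)c1ccc(Cl)cc1>>C[Si@@H:4](Cl)[Si:5](C)(C)c1ccc(Cl)cc1`. The step drawn here, read from left to right, is an insertion of a silylene into the Si-H bond of a hydrosilane. The silylene in this step bears a chlorine atom on its silicon.

On the left, Si4 carries a methyl group and a chlorine atom, and nothing else. Si5 carries two methyl groups, a chlorophenyl ring and H5. Two bonds form, Si4-Si5 and Si4-H5, and one breaks, Si5-H5. Si5 keeps its methyl groups and its ring, and Si4 ends with four different groups around it.

A drawing of the two ends says nothing about the road between them. Do the three bonds change in a single passage, or does the path pause somewhere? Along the path the bonds change in one stage. What, then, do the distances look like at the saddle point? The optimised structure has 2.43 Å for Si4-Si5 and 1.66 Å for Si4-H5 and 1.75 Å for Si5-H5 at the transition state. To judge those distances, the ends of the path are needed. The breaking bond begins as Si5-H5 at 1.55 Å at the reactant end of the path. The new bonds end as Si4-Si5 at 2.35 Å at the product end of the path and Si4-H5 at 1.49 Å.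

Distances alone leave open how much bonding exists at the saddle point, and a second measure is needed. In what follows, the bond orders are of Wiberg's kind, in the IAO basis and the charges are IAO charges, at B3LYP-D3(BJ)/def2-SVP. The calculation has Si4-Si5 with a bond order of 0.59 at the transition state, Si4-H5 with a bond order of 0.60 and Si5-H5 with a bond order of 0.33. How far has the whole change come? On average the three forming and breaking bonds stand at 53% of their change in bond order. Where between the two ends does this point lie? The transition state is central.

What has happened to the charges on the reacting atoms by then? Si4 shows a charge of 0.45 e on Si4 at the reactant end of the path and a charge of 0.40 e on Si4 at the transition state. H5 shows a charge of -0.17 e on H5 at the reactant end of the path and a charge of -0.08 e on H5 at the transition state.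

None of this has yet told us what the passage costs, and that needs an energy. The setting, unless another is named: electronic energy, ωB97M-V/def2-TZVP//B3LYP-D3(BJ)/def2-SVP, the gas phase, with a barrier measured from the complex of the two partners. How high is the saddle point? The calculation gives a barrier of 10.1 kcal/mol at ωB97M-V/def2-TZVP//B3LYP-D3(BJ)/def2-SVP in the gas phase, in electronic energy, above the complex of the two partners. And where does the step end? It closes with a -34.9 kcal/mol reaction energy at ωB97M-V/def2-TZVP//B3LYP-D3(BJ)/def2-SVP in the gas phase, in electronic energy, between the minima at the two ends of the path.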